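Let us start with what stands on the board. The diene `[CH2:8]=[CH:1][C:5](=[CH2:3])OC` has four carbons in a row, C8, C1, C5 and C3, and the methoxy group sits on C5, next to the methylene end C3. The partner `O=C1[CH:7]=[CH:2]CO1` is a five-membered lactone whose ring double bond is C7-C2, with C7 attached to the carbonyl carbon and C2 attached to the ring methylene that bears the oxygen. To reach `CO[C:5]1=[CH:1][CH2:8][C@H:7]2C(=O)OC[C@H:2]2[CH2:3]1`, C8-C7 forms and C3-C2 forms, C8-C1, C5-C3 and C7-C2 each drop to a single bond, and C1-C5 rises to a double bond. The reacting atoms form a ring of six at the transition state, and its shape is endo.

How high is the climb, judged from the drawing alone? The forecaster reasoned that the methoxy group makes the diene a donor and that the lactone carbonyl polarises the double bond of the partner. It reasoned that such a pair should lie below a bare diene and alkene. It also thought that the diene would pay for turning into its reactive shape, and that the partner would count as only singly activated. For the reaction energy, the forecaster argued that two single bonds between carbons replace two pi bonds. It expected some of that gain to go with the diene's conjugation and with the fused rings of the product.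

Now we need a convention: the level is ωB97M-V/def2-TZVP//B3LYP-D3(BJ)/def2-SVP in the gas phase and the energies are given in electronic energy, unless something else is named; a barrier is counted from the separated molecules. For our saddle point the calculation finds a barrier in electronic energy above the separated molecules at ωB97M-V/def2-TZVP//B3LYP-D3(BJ)/def2-SVP in the gas phase that comes to 20.2 kcal/mol. On the height of the step, then: the blind forecast of 17.0 kcal/mol for the barrier in electronic energy above the separated molecules at ωB97M-V/def2-TZVP//B3LYP-D3(BJ)/def2-SVP in the gas phase came out 3.2 kcal/mol too low. The other side of the profile is a -44.0 kcal/mol reaction energy in electronic energy between the separate, relaxed molecules of the two sides at ωB97M-V/def2-TZVP//B3LYP-D3(BJ)/def2-SVP in the gas phase. The blind forecast of -38.0 kcal/mol for the reaction energy in electronic energy between the separate, relaxed molecules of the two sides at ωB97M-V/def2-TZVP//B3LYP-D3(BJ)/def2-SVP in the gas phase came out 6.0 kcal/mol too high.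

We keep the same saddle point and change the kind of energy. First, going from electronic energy to electronic energy with zero-point energy at B3LYP-D3(BJ)/def2-SVP in the gas phase raises the barrier, counted from the separated molecules, by 1.8 kcal/mol. Next, going from electronic energy to enthalpy at B3LYP-D3(BJ)/def2-SVP in the gas phase moves the barrier, counted from the separated molecules, by 1.0 kcal/mol, which counts as about the same. We pause for a definition. The free energy of activation is the free energy of the transition state minus the free energy of the starting molecules, each taken at a stated temperature and standard state. Here going from electronic energy to free energy (harmonic, 1 atm) at B3LYP-D3(BJ)/def2-SVP in the gas phase raises the barrier, counted from the separated molecules, by 15.3 kcal/mol. With the other treatment of the low modes, going from electronic energy to free energy (low modes after Grimme, 1 atm) at B3LYP-D3(BJ)/def2-SVP in the gas phase raises the barrier, counted from the separated molecules, by 15.7 kcal/mol. At the other standard state we write down a barrier in free energy (harmonic, 1 M) above the separated molecules at ωB97M-V/def2-TZVP//B3LYP-D3(BJ)/def2-SVP in the gas phase that comes to 33.5 kcal/mol.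

Finally we change the method and leave the geometries alone: with the saddle point and the minima on both sides kept as optimised at B3LYP-D3(BJ)/def2-SVP, the barrier in electronic energy above the separated molecules in the gas phase comes to 12.1 kcal/mol at B3LYP-D3(BJ)/def2-SVP, 22.9 kcal/mol at B3LYP/6-31G(d), 17.1 kcal/mol at B3LYP-D3(BJ)/def2-TZVP, 17.4 kcal/mol at M06-2X/6-311+G(d,p) and 20.2 kcal/mol at ωB97M-V/def2-TZVP.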